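I start with what is drawn. The diene is `Br[c:1]1[cH:3][cH:7]o[cH:8]1`, a five-membered ring with one oxygen. Bromine sits on C1. C7 and C8 are the two ring carbons joined to the oxygen. C8 is bonded to C1, and C7 is bonded to C3. The partner in one reaction is `C/[CH:5]=[CH:9]/[N+](=O)[O-]`, and in the other it is `C/[CH:5]=[CH:9]/C=O`. Both carry a methyl group on C5. The only difference is the group on C9: nitro in one member, formyl in the other.

Now the bonds. C7-C9 forms and C8-C5 forms, closing a new ring of six carbons. C3-C1 rises to a double bond, and C9-C5 drops to a single bond. The varied group therefore stands directly on an atom that gains a bond. I can place it no closer to the action.

What would one predict from the structures alone? The forecaster reasoned that the nitro group would be the stronger acceptor and would drain the alkene more thoroughly than the formyl group. It judged that a reluctant furan would respond strongly to the quality of its partner. The forecaster expected the formyl member to absorb a small cost for rotating its carbonyl into the s-cis form. The forecaster expected no such cost for the nitro group. It concluded that the nitro member would have the lower barrier, and it guessed a size for the gap.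

Time for energies. Unless something else is named, an energy here is an electronic energy at ωB97M-V/def2-TZVP on geometries from B3LYP-D3(BJ)/def2-SVP in the gas phase, and a barrier is counted from the separated molecules. Concerning the direction of the effect, the blind forecast that the nitro member would have the lower barrier holds: the barrier in electronic energy above the separated molecules at ωB97M-V/def2-TZVP//B3LYP-D3(BJ)/def2-SVP in the gas phase for the formyl member, 19.4 kcal/mol, is higher than that for the nitro member, 16.9 kcal/mol. The blind forecast of 4.0 kcal/mol for the gap by which the nitro member would lie below the other, both barriers taken in electronic energy above the separated molecules at ωB97M-V/def2-TZVP//B3LYP-D3(BJ)/def2-SVP in the gas phase, came out 1.5 kcal/mol too large, which counts as a hit. Swapping the group on C9 is the one change, and the barrier in electronic energy above the separated molecules at ωB97M-V/def2-TZVP//B3LYP-D3(BJ)/def2-SVP in the gas phase of the formyl member lies 2.5 kcal/mol above that of the nitro member.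

Next I turn to the transition states. The charges are IAO charges and the bond orders are of Wiberg's kind, in the IAO basis, at B3LYP-D3(BJ)/def2-SVP. The group sits on C9. The bond I ask about now is C7-C9. At the transition state of the nitro member, C7-C9 is less advanced than C8-C5. At the transition state of the formyl member, C8-C5 is further along than C7-C9.

How evenly do the two new bonds grow? The synchronicity at the transition state of the nitro member, 0.73, is larger than that at the transition state of the formyl member, 0.60.

I go back to the atom carrying the group. The charge on C9 at the transition state of the formyl member, -0.24 e, is more negative than that at the transition state of the nitro member, -0.16 e. Its alkene neighbour C5 comes to -0.11 e on C5 at the transition state of the nitro member and -0.09 e on C5 at the transition state of the formyl member. On the diene side and in bond progress, the two members are about the same in the mean share of their change in bond order that the two forming bonds have made, the charge on C7 and the charge on C8, all at the transition state.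

Where on the path do these structures stand? The transition state is central in both members.

And where does the step end? The reaction energy in electronic energy between the separate, relaxed molecules of the two sides at ωB97M-V/def2-TZVP//B3LYP-D3(BJ)/def2-SVP in the gas phase for the formyl member, -12.4 kcal/mol, is higher than that for the nitro member, -16.9 kcal/mol.

One pair of barriers remains: the barrier in electronic energy above the separated molecules at B3LYP-D3(BJ)/def2-SVP in the gas phase for the nitro member, 12.9 kcal/mol, is lower than that for the formyl member, 14.6 kcal/mol.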